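I start with the drawing: `FC(F)(F)c1cccc(C[C:7]#[CH:9])c1.C1CO[BH:3]O1>>FC(F)(F)c1cccc(C/[CH:7]=[CH:9]/[B:3]2OCCO2)c1`. Partner A is `[CH:9]#[C:7]Cc1cccc(C(F)(F)F)c1`, which bears C7 and C9, and partner B is `[BH:3]1OCCO1`, which bears H3 and B3. C9 is the end carbon of the triple bond and keeps its own hydrogen. C7 is the inner carbon of that triple bond, and a methylene group sits on it. That methylene links to a benzene ring, and the ring carries a trifluoromethyl group. On the other side, B3 bears H3 and two ring oxygens.

As drawn, from left to right, this step is a hydroboration of an alkyne by a free monomeric borane, boron and hydrogen adding to one side over four centres.

Now the bookkeeping. C9-B3 forms. C7-H3 forms. B3-H3 breaks. So H3 moves from boron to C7, and boron lands on C9. Two bonds form and one breaks. C9 and C7 stay joined in the product, and the groups around them stay as drawn.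

I take the geometry now. How long are these three bonds at the saddle point? That point carries a single imaginary frequency of 660i cm-1. Its geometry has 1.74 Å for C9-B3 and 1.71 Å for C7-H3 and 1.27 Å for B3-H3 at the transition state. For B3-H3 I need the start of the path: B3-H3 measuring 1.20 Å at the reactant end of the path. For the two new bonds I need the end of it: C9-B3 measuring 1.55 Å at the product end of the path and C7-H3 measuring 1.10 Å.

I fix the meaning of the next numbers. The bond orders are of Wiberg's kind, in the IAO basis and the charges are IAO charges, at B3LYP-D3(BJ)/def2-SVP. How far has each bond come? C9-B3 has made 55% of its change in bond order at the transition state. C7-H3 has made 18% of its change in bond order, and B3-H3 has made 30% of its change in bond order. Which new bond has come further? At the transition state, C9-B3 is further along than C7-H3. And the breaking bond? At the transition state, B3-H3 is less advanced than C9-B3. Where does the saddle point lie between the two ends? The transition state is early, and along the path the bonds change in one stage.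

Which partner gives electrons? Partner A has given up 0.23 e of charge at the transition state, and partner B has taken up 0.23 e of charge at the transition state.

Now I want the cost. The setting, unless another is named: electronic energy, ωB97M-V/def2-TZVP//B3LYP-D3(BJ)/def2-SVP, the gas phase, with a barrier measured from the separated molecules. What does it take to bend each partner into shape? The electronic distortion energy of partner A at B3LYP-D3(BJ)/def2-SVP in the gas phase, 9.9 kcal/mol, is smaller than that of partner B, 28.5 kcal/mol. Once bent, the two partners meet with an electronic interaction energy of -8.2 kcal/mol between the two distorted partners at the transition state at B3LYP-D3(BJ)/def2-SVP in the gas phase. How high is the climb? The calculation gives a barrier that comes to 32.3 kcal/mol above the separated molecules, in electronic energy at ωB97M-V/def2-TZVP//B3LYP-D3(BJ)/def2-SVP in the gas phase. Where does the step end? It finishes at a -49.8 kcal/mol reaction energy between the separate, relaxed molecules of the two sides, in electronic energy at ωB97M-V/def2-TZVP//B3LYP-D3(BJ)/def2-SVP in the gas phase.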